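How far along its path does the saddle point of the step `COC(=O)C[C@H](C)[CH:3]=[O+:7][BH-:5](C)C>>COC(=O)C[C@H](C)[CH2:3][O:7][B:5](C)C` lie, and where does that place it among the steps of its class? H5-C3 forms. B5-H5 breaks. The hydrogen named H5 passes from boron to carbon in the same step. As drawn, from left to right, this step is a hydride shift from boron to carbon in the Lewis adduct of a borane and a carbonyl compound.

The reactant is `COC(=O)C[C@H](C)[CH:3]=[O+:7][BH-:5](C)C`. Its reacting atoms form the chain C3, O7, B5, with H5 on the boron end. C3 is joined to O7 by a double bond and carries one hydrogen of its own, and its one carbon neighbour is the stereocentre of the molecule. O7 bears a formal positive charge and is bonded to C3 and B5. B5 bears a formal negative charge and has four neighbours: O7, H5 and two methyl groups. The stereocentre next to C3 carries a methyl group and a methylene group, and that methylene group leads on to a methyl ester group, which takes no part in the bond changes as drawn.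

The product is `COC(=O)C[C@H](C)[CH2:3][O:7][B:5](C)C`. Here C3 has four neighbours: O7, the former H5, its original hydrogen and the stereocentre, so it has become a methylene carbon. The C3-O7 bond drops to a single bond. B5 keeps O7 and its two methyl groups and now has three neighbours, and both formal charges are gone. The B5-O7 link is drawn as a single bond in both structures. The stereocentre, its methyl group, the methylene group and the ester group are drawn alike on both sides. The question therefore concerns one hydrogen passing between B5 and C3, two atoms that are both bonded to O7 in both structures as drawn. What remains to be settled is how far H5-C3 and B5-H5 have come at the saddle point, and where that position stands among the steps of the class.

How far a bond has come means the share that it has made of its change in Wiberg bond order between the path's two ends; energies are electronic, at B3LYP-D3(BJ)/def2-SVP, in the gas phase, counted from the minimum at the reactant end of the path. 13.1 kcal/mol is the barrier, -46.7 kcal/mol the reaction energy. At the saddle point H5-C3 measures 1.93 Å (bond order 0.10) and B5-H5 measures 1.25 Å (bond order 0.79). 13%: so far, on the mean, the two forming and breaking bonds have come at the saddle point; over 238 steps of the class, computed alike, the median is 9%, and the middle eight tenths run from 5% to 13%: this step lies at the upper edge of that span, within a point of its end. Halved at the median of their reaction energies, -37.7 kcal/mol, these steps show a median of 11% at the saddle points of the more downhill half and of 8% in the other half: 3 points apart, the more downhill half the further along, but step by step the tie is weak (a correlation of -0.25 between reaction energy and progress; short of -0.50): in this class the two halves do not part clearly; this step is of the more downhill half. Over 167 classes computed alike the classes' saddle points lie at a median of 26% in the most downhill third of the classes, by their median reaction energies (-107.9 kcal/mol to -35.0 kcal/mol), of 39% in the middle third and of 51% in the third at the uphill end (-7.8 kcal/mol to +38.4 kcal/mol); this step's class, at -37.7 kcal/mol, stands in the first third; for related steps textbooks know this direction, the more downhill the earlier the saddle point, as the Hammond postulate; inside this step's own class, as said, the halves do not show it. In this step's class the bonds have come within 4 points of the class's median in eight of ten or more of the steps: so much to allow for on a next step of the class.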